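Which bonds are made and lost in the step `CO[C:4]#[CH:1].C1CC1O[BH:3]OC1CC1>>CO/[CH:4]=[CH:1]/[B:3](OC1CC1)OC1CC1`, and what stands at the reacting atoms on each of its sides? On the left, `[CH:1]#[C:4]OC` is an alkyne with a methoxy group on C4 and a hydrogen on C1, the terminal carbon, while `[BH:3](OC1CC1)OC1CC1` is a borane whose boron, B3, carries H3 and two cyclopropyloxy groups. The step drawn here, read from left to right, is a hydroboration of an alkyne by a free monomeric borane, boron and hydrogen adding to one side over four centres. Each cyclopropyloxy group is a three-membered carbon ring attached through its oxygen. On the right stands one molecule, the alkene `CO/[CH:4]=[CH:1]/[B:3](OC1CC1)OC1CC1`. Two bonds are new on this side: C1-B3 forms between the terminal carbon and boron, and C4-H3 forms between the oxygen-bearing carbon and the hydrogen that boron held. One bond is gone: B3-H3 breaks, and H3 passes from boron to C4. The triple bond C1-C4 drops to a double bond. C1 now carries B3 and its own hydrogen, and C4 carries the methoxy group and the former H3. As drawn, the methoxy group and B3 stand on opposite sides of that double bond.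

Electronic energies in the gas phase are used throughout; the two levels differ in how the energy is computed, not in the structures: the geometries are those of B3LYP-D3(BJ)/def2-SVP; by reaction energy is meant the difference between the separate, relaxed molecules of the two sides. For this step the calculation gives a reaction energy of -60.7 kcal/mol at B3LYP/def2-SVP and of -66.1 kcal/mol at B3LYP-D3(BJ)/def2-SVP: a shift of -5.4 kcal/mol. Over 104 counted steps of this class, the shift has a median of -5.3 kcal/mol, eight of ten from -8.0 kcal/mol to -4.2 kcal/mol; among those counted, this step lies inside that span. For a further step of this class, the reaction energy at B3LYP-D3(BJ)/def2-SVP is estimated as the one at B3LYP/def2-SVP less 5.3 kcal/mol, usually to within 2.7 kcal/mol, as far as that span reaches from the median; what the margin covers is the shift's spread among the counted steps, not the error of either level. This step by the rule: -60.7 kcal/mol less 5.3 kcal/mol comes to -66.0 kcal/mol, where B3LYP-D3(BJ)/def2-SVP gives -66.1 kcal/mol, 0.1 kcal/mol away, inside the margin.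

How often such an estimate holds was counted on some computed cases of the class; for further cases it may hold less often.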